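Picture yourself where the forecaster sat. It could see the drawn structures, the list of bonds that change, and the kind of calculation that was asked for. It could see no energy, no length and no bond order. Here is the reaction as drawn: `O=[C:9]([NH:8][CH3:3])[N+:4](=[O:1])[O-:2]>>[O:1]([N:4]=[O:2])[CH3:3].O=[C:9]=[NH:8]`.

What can you read off that drawing yourself? In the reactant `O=[C:9]([NH:8][CH3:3])[N+:4](=[O:1])[O-:2]` the methyl carbon C3 is bonded to N8, N8 is bonded to the carbonyl carbon C9, and C9 carries the nitro group through N4. On the product side there are two molecules, `[O:1]([N:4]=[O:2])[CH3:3]` and `O=[C:9]=[NH:8]`. Between the two drawings C3-O1 forms, N4-C9 breaks and C3-N8 breaks. Count the reacting atoms: C3, N8, C9, N4 and O1 make a ring of five atoms at the transition state.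

Now the forecast. The forecaster reasoned that the cost would come mainly from moving the methyl group between two heteroatoms inside a small ring. It reasoned that the two partial bonds at the methyl carbon could not stand on opposite sides of that carbon, so the shift should be intrinsically expensive. The forecaster thought that two things would ease the price. It judged the link between the carbonyl carbon and the nitro nitrogen to be weak, and it expected the products to be thermodynamically favourable. For the geometry, the forecaster pictured the methyl carbon roughly equally shared between the nitrogen and the oxygen. It expected the bond from the carbonyl carbon to the nitro nitrogen to be stretched but not severed, because it thought that the cumulated double bonds of the second product would form mainly as the methyl group departs. With the bond changes about equally advanced, the forecaster concluded that the transition state would be central.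

What does the saddle point look like in the calculation? It shows lengths of 2.05 Å for C3-O1 and 1.80 Å for N4-C9 and 2.21 Å for C3-N8 at the transition state. Before you read any bond order, note the convention: bond orders are Wiberg bond orders in the IAO basis and charges are IAO charges, at B3LYP-D3(BJ)/def2-SVP on the data set's geometries. The calculation gives C3-O1 with a bond order of 0.41 at the transition state, N4-C9 with a bond order of 0.47 and C3-N8 with a bond order of 0.39. How far has each bond come? On the two bonds at the methyl carbon: C3-O1 has made 42% of its change in bond order, and C3-N8 has made 61% of its change in bond order. For the third bond, N4-C9 has made 37% of its change in bond order. So the bond changes are less evenly advanced than the forecaster expected, with C3-N8 ahead of the other two. Across the three, on average the three forming and breaking bonds stand at 47% of their change in bond order.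

Next the energies, and a word on how they are counted: unless something else is named, an energy here is an electronic energy at B3LYP-D3/TZVP in the gas phase, and a barrier is counted from the reactant as the data set optimised it on its own. Bond orders and charges are ours, at B3LYP-D3(BJ)/def2-SVP on the geometries of the RGD1 data set; the energies are that set's own, at B3LYP-D3/TZVP; the set assigned the saddle point to this reaction with a trained classifier, and it reports no path followed from it at a DFT level. How high is the climb? The calculation gives a barrier in electronic energy at B3LYP-D3/TZVP in the gas phase (above the reactant as the data set optimised it on its own) that comes to 77.8 kcal/mol. For the two sides it gives a reaction energy in electronic energy at B3LYP-D3/TZVP in the gas phase (between the molecules of the two sides, each as the data set optimised it on its own) that comes to 9.3 kcal/mol. The calculation thus puts the products uphill, so the guess that they would be favourable does not hold in electronic energy at this level. For the way back it gives a reverse barrier in electronic energy at B3LYP-D3/TZVP in the gas phase (above the separate products, each as the data set optimised it on its own) that comes to 68.5 kcal/mol.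

Now go through the verdicts with me, item by item. On the forming bond: the blind forecast of 2.05 Å for C3-O1 at the transition state is exactly the calculated value and counts as a hit. On the bond between the carbonyl carbon and the nitro nitrogen: the forecast of 1.90 Å for N4-C9 is 0.10 Å longer than the calculated value and counts as a hit. On the position of the saddle point: the blind forecast that the transition state would be central holds: the transition state is central. On the barrier: the blind forecast of 45.0 kcal/mol for the barrier in electronic energy at B3LYP-D3/TZVP in the gas phase (above the reactant as the data set optimised it on its own) lies 32.8 kcal/mol under the calculated value.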